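`CC(C)/[CH:3]=[S+:6]/[O-:5].CC(C)O[CH:2]=[CH2:4]>>CC(C)O[C@H:2]1[O:5][S:6][C@H:3](C(C)C)[CH2:4]1`

`CC(C)/[CH:3]=[S+:6]/[O-:5].C1CC([CH:2]=[CH2:4])C1>>CC(C)[C@@H:3]1[S:6][O:5][C@@H:2](C2CCC2)[CH2:4]1`

Taken from left to right as drawn, the one reaction is a 1,3-dipolar cycloaddition of a sulfine (a thiocarbonyl oxide) to an alkene and so is the other.

Same in both members: the left-hand side holds the sulfine, with its isopropyl group on C3, a chain running from C3 through S6 to O5, a positive formal charge on S6 and a negative one on O5. C3 and S6 are joined by a double bond. Beside it stands an alkene, C2 double-bonded to C4, with C4 a methylene end. The right-hand side of each reaction is one neutral molecule, a five-membered ring running C2, O5, S6, C3, C4 and back to C2. C3-C4 forms, and O5-C2 forms. C3-S6 drops to a single bond and C4-C2 drops to a single bond, so the two double bonds of the left-hand side are gone, and the formal charges with them. The one changed group is the one on C2. The isopropoxy member has an isopropoxy group there, tied to C2 through its own oxygen; the cyclobutyl member has a cyclobutyl group, tied to C2 through a carbon of its four-membered ring. On the left-hand side that group sits directly on an alkene carbon; on the right-hand side, directly on the ring carbon that carries O5.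

The level B3LYP-D3(BJ)/def2-SVP and the gas phase are common to the four reaction energies; both reaction energies are defined alike: the difference between the separate, relaxed molecules of the two sides, with the left-hand side subtracted; lower means further towards the negative; at 1.0 kcal/mol or less apart, two reaction energies are too close to call; the same structures, optimised at B3LYP-D3(BJ)/def2-SVP, are used for both kinds of energy, and the harmonic frequencies come from that level; each free energy is that of ideal gases at 1 atm and 298.15 K; a product that is one molecule has less free motion than the two reactants had, and only the free energy counts that loss of entropy.

In electronic energy the isopropoxy member shows a reaction energy of -50.4 kcal/mol, the cyclobutyl member one of -46.8 kcal/mol; the difference comes to 3.6 kcal/mol, and the lower value belongs to the isopropoxy member.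

In free energy the reaction energy of the isopropoxy member is -32.8 kcal/mol and that of the cyclobutyl member -28.3 kcal/mol: a difference of 4.5 kcal/mol, and the isopropoxy member lies lower.

Subtracting the isopropoxy member's reaction energy from the cyclobutyl member's gives the energy of a formal exchange: the cyclobutyl member's reaction forwards, the isopropoxy member's backwards.

The isopropoxy member's reaction energy shifts by +17.6 kcal/mol between electronic energy and free energy; the cyclobutyl member's shifts by +18.5 kcal/mol; that takes the difference from +3.6 kcal/mol to +4.5 kcal/mol: a change of 0.9 kcal/mol.

In this class, where 480 pairs of 376 reactions are counted, a reaction energy shifts by 18.6 kcal/mol in the median, a difference by 0.5 kcal/mol (sizes only); eight in ten differences change by 1.0 kcal/mol at most; of 374 pairs with a lower member in electronic energy, that member is still the lower in free energy in 337, the other one in none, and the call is too close in 37; this pair is part of that count.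

If the pair is a new one of this class, carry the difference in electronic energy over unchanged; eight times out of ten the difference in free energy lies within 1.0 kcal/mol of that; the ranking is kept in 337 of 374 ranked pairs; for a single reaction energy the median shift is 18.6 kcal/mol, two times the difference's 0.5 kcal/mol or more; what is measured is the change of the kind of energy, not the error of the harmonic treatment.

Carried over unchanged, this pair's difference would be off by 0.9 kcal/mol, within the 1.0 kcal/mol allowed; and the isopropoxy member keeps the lower reaction energy from electronic energy to free energy.

How often such an estimate holds was counted on some computed cases of the class; for further cases it may hold less often.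

Oxidised sulfur needs a larger basis than def2-SVP. On the same geometries the more reliable ωB97M-V/def2-TZVP gives electronic reaction energies of -41.4 kcal/mol for the isopropoxy member and -37.9 kcal/mol for the cyclobutyl member.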